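`CN(C[CH:2](N)[OH:3])[C:8](O)=[O:1]`

Notes to self on the double hydrogen shift. The ring in which everything happens has six atoms: C2, H2, C8, O1, H3, O3, and back to C2. Reactant is `CN(C[CH:2](N)[OH:3])[C:8](O)=[O:1]`, product is `CN(C[C:2](N)=[O:3])[CH:8](O)[OH:1]`.

Reading the drawn structures: C2 carries an amino group, the hydroxyl O3-H3 and the hydrogen H2. C8 is the carbon of the carbamic acid group, doubly bonded to O1. A methylene group and the methylated nitrogen link C2 to C8, so the whole thing is intramolecular. Two hydrogens travel. H2 goes from carbon to carbon: C2-H2 breaks and C8-H2 forms. H3 goes from oxygen to oxygen: O3-H3 breaks and O1-H3 forms. Around them, C2-O3 rises to a double bond and C8-O1 drops to a single bond. The end result is an amide at C2 and a carbon C8 with two hydroxyl groups and the former H2.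

Questions to carry along the path. Where do the two hydrogens stand at the start of the stretch? Where does the transition state lie? Which hydrogen transfer has come further there? How high is the barrier?

Conventions, stated once. On energies: what follows is electronic energy at B3LYP-D3(BJ)/def2-SVP in the gas phase wherever nothing else is named, with each barrier counted from the minimum at the reactant end of the path. On bonding: the bond orders are of Wiberg's kind, in the IAO basis.

Start at the reactant end and look at how close H2 already is to C8, and H3 to O1. 1% into the stretch of the path in which the bonds change, the electronic energy at B3LYP-D3(BJ)/def2-SVP in the gas phase stands at 21.2 kcal/mol above the minimum at the reactant end of the path; C8-H2 is 2.05 Å long (bond order 0.02), O1-H3 is 1.65 Å long (0.11), C2-H2 is 1.12 Å long (0.90), O3-H3 is 0.98 Å long (0.76).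

Next thing to locate is the top of the profile. In the calculation, the transition state comes at 52% of the stretch of the path in which the bonds change. At that point the things to check are the two distances from H2 to its carbons and the two from H3 to its oxygens. 52% into the stretch of the path in which the bonds change, the electronic energy at B3LYP-D3(BJ)/def2-SVP in the gas phase stands at 54.9 kcal/mol above the minimum at the reactant end of the path; C8-H2 is 1.36 Å long (bond order 0.50), O1-H3 is 1.35 Å long (0.32), C2-H2 is 1.56 Å long (0.35), O3-H3 is 1.10 Å long (0.54).

Now the comparison of the carbon-side hydrogen with the oxygen-side hydrogen. For the forming bonds, at the transition state, C8-H2 is further along than O1-H3. For the breaking bonds, C2-H2 is further along than O3-H3 at the transition state. Within the transfer of H3 itself, at the transition state, O3-H3 and O1-H3 are about equally far along.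

Is there any pause between the two transfers? According to the computed profile, the path has a single stage. As for the character of the saddle point, judged by how far the bond changes have come, the transition state is central.

Last, the height. The path itself has a 54.9 kcal/mol barrier in electronic energy above the minimum at the reactant end of the path at B3LYP-D3(BJ)/def2-SVP in the gas phase. A single-point refinement on the same geometries yields a 58.5 kcal/mol barrier in electronic energy above the minimum at the reactant end of the path at ωB97M-V/def2-TZVP//B3LYP-D3(BJ)/def2-SVP in the gas phase.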